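`C1CC1[C:8]#[N+:9][O-:3].CS[CH:1]=[CH2:6]`

The bonds change in a ring of five reacting atoms at the saddle point: O3, N9 and C8 of `[O-:3][N+:9]#[C:8]C1CC1`, and C6 and C1 of `[CH2:6]=[CH:1]SC`. O3 carries the negative formal charge, N9 the positive one, and C8 holds the cyclopropyl group. In the alkene, C1 bears the methylthio group and C6 is the methylene end.

Which bonds must be made? Two new bonds close the ring of the product `CS[C@@H:1]1[CH2:6][C:8](C2CC2)=[N:9][O:3]1`. C8-C6 forms, joining the carbon of the first molecule to the methylene end. O3-C1 forms, placing the oxygen on the carbon that holds sulfur. C6-C1 drops to a single bond, and the drawn triple bond C8-N9 ends as a double bond in the product.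

Where do the structures come from? The saddle point and the minima on both sides of it were optimised at B3LYP-D3(BJ)/def2-SVP in the gas phase, and each further level is a single point on those structures. As a convention, what follows is electronic energy at B3LYP-D3(BJ)/def2-SVP in the gas phase wherever nothing else is named, with each barrier counted from the separated molecules.

How high is the climb to this saddle point, and what does the number depend on once the level is exchanged? Two other levels are at hand.

What does the step to the first of them do? Set against B3LYP-D3(BJ)/def2-SVP, ωB97M-V/def2-TZVP//B3LYP-D3(BJ)/def2-SVP raises the barrier, counted from the separated molecules, by 5.0 kcal/mol, both in electronic energy in the gas phase.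

And the step to the second? Set against B3LYP-D3(BJ)/def2-SVP, ωB97X-D/def2-TZVP//B3LYP-D3(BJ)/def2-SVP raises the barrier, counted from the separated molecules, by 6.9 kcal/mol, both in electronic energy in the gas phase.

What, then, are the barriers themselves, in that order of levels? In the calculation, keeping the structures of the saddle point and of the minima on both sides as B3LYP-D3(BJ)/def2-SVP gave them, the barrier in electronic energy above the separated molecules in the gas phase is 5.6 kcal/mol at B3LYP-D3(BJ)/def2-SVP, 10.6 kcal/mol at ωB97M-V/def2-TZVP and 12.4 kcal/mol at ωB97X-D/def2-TZVP.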